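`[CH:9]#[CH:4].Fc1c(F)c(F)c([S:7][OH:3])c(F)c1F>>Fc1c(F)c(F)c([S@@:7]([CH:4]=[CH2:9])=[O:3])c(F)c1F`

`[CH:9]#[CH:4].c1cncc([S:7][OH:3])c1>>c1cncc([S@:7]([CH:4]=[CH2:9])=[O:3])c1`

As drawn, from left to right, either reaction is a syn addition of a sulfenic acid to an alkyne over five centres, giving the vinyl sulfoxide.

Same in both the pentafluorophenyl member and the 3-pyridyl member: the alkyne is ethyne, with carbons C9 and C4 each carrying one hydrogen, and the other molecule is an aryl sulfenic acid, in which S7 holds O3 and O3 holds H3. The five reacting atoms are C9, C4, S7, O3 and H3. C9-H3 forms, C4-S7 forms, and O3-H3 breaks. C9-C4 is drawn as a triple bond in ethyne and as a double bond in the product. The sulfur-oxygen bond is drawn single in the acid and double in the product.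

The one group that differs is the aryl ring on S7. It is bonded directly to S7, a reacting atom that takes on a new bond, and the ring itself is drawn unchanged on both sides. In the pentafluorophenyl member it is a six-membered carbon ring with a fluorine on each of the five ring carbons apart from the one bonded to S7. In the 3-pyridyl member it is a six-membered ring with one nitrogen, and one ring carbon separates that nitrogen from the carbon bonded to S7.

The products are pentafluorophenyl vinyl sulfoxide and 3-pyridyl vinyl sulfoxide, with C4 and C9 making up the vinyl group on S7.

Either member's barrier starts from the separated molecules; the level and the medium stay the same throughout: B3LYP-D3(BJ)/def2-SVP, in the gas phase; both kinds of energy are computed on one set of geometries, optimised at B3LYP-D3(BJ)/def2-SVP, with the harmonic frequencies from there; which barrier is the lower is said only for gaps over 1.0 kcal/mol; for the free energies every molecule counts as an ideal gas at 1 atm and 298.15 K; at the saddle point the two molecules move as one: of two molecules' translation and rotation only one molecule's is left, and the free energy counts that loss where the electronic energy does not.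

For the pentafluorophenyl member the barrier in electronic energy is 11.4 kcal/mol, for the 3-pyridyl member it is 8.1 kcal/mol: the 3-pyridyl member has the lower barrier, by 3.3 kcal/mol.

In free energy the calculation gives 19.9 kcal/mol for the pentafluorophenyl member and 16.8 kcal/mol for the 3-pyridyl member: the two lie 3.1 kcal/mol apart, and the 3-pyridyl member has the lower barrier.

Going from electronic energy to free energy, the barrier of the pentafluorophenyl member moves by +8.5 kcal/mol, that of the 3-pyridyl member by +8.7 kcal/mol; the gap between the two, counted as the 3-pyridyl member's barrier less the pentafluorophenyl member's, changes from -3.3 kcal/mol to -3.1 kcal/mol, by 0.2 kcal/mol.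

For the 274 pairs counted in this class, which 197 reactions make up, the same change of the kind of energy moves a barrier by 10.3 kcal/mol in the median and a pair's gap by 0.3 kcal/mol, sizes without sign; eight of ten gaps move by 0.7 kcal/mol or less; counted over the 119 pairs whose gap is called in electronic energy: the same order in free energy in 101, the other order in none, too close to call in 18; the count takes in this pair too.

When a further pair of the class is taken up, the estimate of the gap in free energy is the gap in electronic energy, to within 0.7 kcal/mol in eight cases of ten; the barriers themselves move at least twice as far: 10.3 kcal/mol in the median against 0.3 kcal/mol; these numbers leave aside how near the harmonic treatment comes to the truth.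

This pair's own move of the gap, 0.2 kcal/mol, lies within the 0.7 kcal/mol that covers eight cases of ten; the pair's order holds: the 3-pyridyl member has the lower barrier in electronic energy and in free energy.

How often such an estimate holds was counted on some computed cases of the class; for further cases it may hold less often.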